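`C[c:2]1nc[cH:1][n:5][n:6]1.C1CC1[C:7]#[CH:8]`

We have to make two bonds, C2-C8 and C1-C7, and break two, C2-N6 and N5-C1, and here is the whole change on the board: `C[c:2]1nc[cH:1][n:5][n:6]1.C1CC1[C:7]#[CH:8]>>C[c:2]1nc[cH:1][c:7](C2CC2)[cH:8]1.[N:5]#[N:6]`. As drawn, from left to right, this step is a Diels-Alder reaction of a triazine or pyridazine with an alkyne in which dinitrogen leaves in the same kinetic step. From the saddle point the path followed at this level leads down to the aromatic ring and dinitrogen and passes the bicyclic adduct's geometry without stopping at a minimum. Partner A is `C[c:2]1nc[cH:1][n:5][n:6]1`, which bears C1, C2, N5 and N6, and partner B is `[CH:8]#[C:7]C1CC1`, which bears C7 and C8.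

Let us read the drawing slowly. The methyl group stands on C2, and C1 carries a hydrogen. On the other side, the cyclopropyl ring stands on C7, and C8 carries a hydrogen. Each new bond therefore joins a substituted carbon to a carbon with a hydrogen. N5 and N6 are joined to each other in the ring of partner A, and they leave as dinitrogen. That gives us our questions. Do C2-C8 and C1-C7 come on in the same motion, or does one get going while the other waits? How much have C2-N6 and N5-C1 given way by the saddle point? Which partner gives electrons to the other? And how high is the climb?

We start with the saddle point itself. It has a single imaginary frequency of 501i cm-1, and we ask what moves in that mode. C2-C8 makes up 52% of the stretching of the four forming and breaking bonds in the imaginary mode, and C1-C7 makes up 45% of the stretching of the four forming and breaking bonds in the imaginary mode.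

Now the geometry. The optimised structure has lengths of 2.11 Å for C2-C8 and 2.22 Å for C1-C7 and 1.40 Å for C2-N6 and 1.38 Å for N5-C1 at the transition state. We set the two ring bonds beside their starting values: the path begins with C2-N6 at 1.34 Å at the reactant end of the path and N5-C1 at 1.33 Å. For the two new bonds we look to the other end of the path, which has C2-C8 at 1.40 Å at the product end of the path and C1-C7 at 1.40 Å.

Next we want a measure of how far each bond has travelled. By bond order is meant the Wiberg bond order in the IAO basis, by charge the IAO charge, at B3LYP-D3(BJ)/def2-SVP. With that measure in hand, the four forming and breaking bonds have made 20% of their change in bond order on average at the transition state, and this is an early transition state. Along the path C2-C8 and C1-C7 change together. What about the ring bonds? Along the path C2-C8 changes before C2-N6, and along the path N5-C1 lags behind C1-C7. How does the whole path run? The path runs in two stages through a single transition state, with no minimum between them.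

Now the electrons. Two orbital pairings are open to us, one for each direction of flow. Of these, the gap from the HOMO of partner B to the LUMO of partner A at B3LYP-D3(BJ)/def2-SVP, 4.7 eV, is smaller than the gap from the HOMO of partner A to the LUMO of partner B at B3LYP-D3(BJ)/def2-SVP, 7.3 eV. Does charge move that way? In the calculation, partner B has given up 0.07 e of charge at the transition state, and partner A has taken up 0.07 e of charge at the transition state.

That leaves the energy. What follows is free energy (low modes after Grimme, 1 M) at ωB97M-V/def2-TZVP on geometries from B3LYP-D3(BJ)/def2-SVP in the gas phase, with each barrier counted from the complex of the two partners, wherever nothing else is named. On that footing the calculation gives a 30.9 kcal/mol barrier above the complex of the two partners, in free energy (low modes after Grimme, 1 M) at ωB97M-V/def2-TZVP//B3LYP-D3(BJ)/def2-SVP in the gas phase. Where does the step end? The step closes with a reaction energy of -96.4 kcal/mol between the minima at the two ends of the path, in free energy (low modes after Grimme, 1 M) at ωB97M-V/def2-TZVP//B3LYP-D3(BJ)/def2-SVP in the gas phase.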